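How close can someone come to the barrier and the transition state of this step from the structures alone?

The forecaster saw no number of the calculation: no energy, no length, no bond order. What it saw was the step as drawn, `COC(=O)C[C:5]#[N+:1][S-:3].c1coc([C:2]#[CH:6])c1>>COC(=O)C[c:5]1[n:1][s:3][c:2](-c2ccco2)[cH:6]1`, with the bonds that change and what was asked.

As drawn, from left to right, this step is a 1,3-dipolar cycloaddition of a nitrile sulfide to an alkyne.

Partner A is `COC(=O)C[C:5]#[N+:1][S-:3]`, which bears N1, S3 and C5, and partner B is `[CH:6]#[C:2]c1ccco1`, which bears C2 and C6.

Read the drawing atom by atom. In partner A, C5 carries the methylene group with the ester on it and is triple-bonded to N1, and N1 carries S3. In partner B, C6 is the terminal carbon of the triple bond and C2 carries the furan ring. Two bonds must form, C5-C6 and S3-C2. The new ring of the product has five members.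

The forecaster reasoned that a nitrile sulfide would be a high-energy, weakly bound dipole. It thought that closing the ring should release a great deal of energy. It concluded that the transition state should lie early on the path. The forecaster expected both forming bonds to be still long there. The forecaster reasoned that the furan would push electron density toward C6. It expected that push to favour a fairly strong contact between C5 and C6. The forecaster expected S3-C2 to stand at the greater distance, since it thought sulfur large and given to bonding at longer range. The forecaster guessed one value for the barrier and one for each forming bond.

Turn now to the computed path. The path has a single stage, and the saddle point carries a single imaginary frequency of 332i cm-1.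

The optimised saddle point has C5-C6 measuring 2.33 Å at the transition state. The forecast of 2.25 Å for C5-C6 is 0.08 Å shorter than the calculated value and counts as a hit.

At the sulfur end of the ring the structure has S3-C2 measuring 2.84 Å; the forecast of 2.55 Å for S3-C2 is 0.29 Å shorter than the calculated value.

The finished ring has C5-C6 measuring 1.43 Å at the product end of the path and S3-C2 measuring 1.74 Å.

Energies come next. For these, the level is ωB97M-V/def2-TZVP//B3LYP-D3(BJ)/def2-SVP in the gas phase and the energies are given in electronic energy, unless something else is named; a barrier is counted from the separated molecules.

Over the whole step the calculation arrives at a -90.8 kcal/mol reaction energy in electronic energy between the separate, relaxed molecules of the two sides at ωB97M-V/def2-TZVP//B3LYP-D3(BJ)/def2-SVP in the gas phase.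

A first figure for the climb is a barrier in electronic energy above the separated molecules at B3LYP-D3(BJ)/def2-SVP in the gas phase that comes to 4.2 kcal/mol.

Its parts can be read apart: the 12.2 kcal/mol of electronic energy to distort partner A, the 6.4 kcal/mol of electronic energy to distort partner B and the electronic interaction energy of -14.4 kcal/mol between them add up to the barrier of 4.2 kcal/mol in electronic energy above the separated molecules at B3LYP-D3(BJ)/def2-SVP in the gas phase.

The electronic distortion energy of partner B at B3LYP-D3(BJ)/def2-SVP in the gas phase, 6.4 kcal/mol, is smaller than that of partner A, 12.2 kcal/mol.

The reference figure for this step is a barrier in electronic energy above the separated molecules at ωB97M-V/def2-TZVP//B3LYP-D3(BJ)/def2-SVP in the gas phase that comes to 9.4 kcal/mol; the blind forecast of 14.0 kcal/mol for the barrier in electronic energy above the separated molecules at ωB97M-V/def2-TZVP//B3LYP-D3(BJ)/def2-SVP in the gas phase lies 4.6 kcal/mol over the calculated value.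

How far have the bonds come at the saddle point? By bond order is meant the Wiberg bond order in the IAO basis, by charge the IAO charge, at B3LYP-D3(BJ)/def2-SVP.

The two new bonds show a bond order of 0.21 for C5-C6 at the transition state and a bond order of 0.17 for S3-C2.

The two triple bonds of the drawing stand at a bond order of 2.21 for C5-N1 and a bond order of 2.56 for C6-C2.

Put as progress, C5-C6 stands at 16% of its change in bond order, and S3-C2 stands at 15% of its change in bond order.

At the transition state, C5-C6 and S3-C2 are about equally far along, with a synchronicity of 0.95 at the transition state.

On average the two forming bonds stand at 16% of their change in bond order at the transition state.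

The blind forecast that the transition state would be early holds: the transition state is early.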